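`CC(=O)[C:2]#[N+:7][O-:5].CO[CH:8]=[CH2:3]`

Which bonds have to be made, and between which of the labelled atoms C2, C3, O5 and C8, in `CC(=O)[C:2]#[N+:7][O-:5].CO[CH:8]=[CH2:3]>>CO[C@H:8]1[O:5][N:7]=[C:2](C(C)=O)[CH2:3]1`? As drawn, from left to right, this step is a 1,3-dipolar cycloaddition of a nitrile oxide to an alkene. Two bonds form, C2-C3 and O5-C8. What are the two molecules? On the left you have the nitrile oxide `CC(=O)[C:2]#[N+:7][O-:5]`, where C2 is triply bonded to N7, N7 carries a formal plus charge, and O5 on N7 carries a formal minus charge. C2 also bears an acetyl group. Its partner is the alkene `[CH2:3]=[CH:8]OC`: C8 bears a methoxy group and one hydrogen, and C3 is a methylene end. What becomes of the multiple bonds? C3-C8 drops to a single bond. C2-N7, triple on the left, stands as a double bond in the product `CO[C@@H:8]1[CH2:3][C:2](C(C)=O)=[N:7][O:5]1`, and that drawing has no formal charge on N7 or O5. What do you find at the new bonds? The product has a ring of five atoms. C2 carries the acetyl group in that ring, and C8 is a stereocentre bonded to O5, C3, the methoxy oxygen and a hydrogen.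

A solvent model enters by single points alone, on the geometries optimised in the gas phase; one level serves throughout, B3LYP-D3(BJ)/def2-SVP, and the energies are electronic; every barrier is taken from the separated molecules. This step has a barrier of 3.5 kcal/mol in the gas phase and one of 4.1 kcal/mol in a conductor-like polarizable continuum model of toluene, a shift of +0.6 kcal/mol with the change of medium. Across the 1,540 steps counted in this class, this change of medium moves the barrier by +0.9 kcal/mol in the median; +0.5 kcal/mol to +1.5 kcal/mol covers eight of ten steps; this step belongs to those counted and lies within that span. For a further step that belongs to this class, to get the barrier in the conductor-like model of toluene, add 0.9 kcal/mol to the one in the gas phase; the margin that goes with the estimate is 0.6 kcal/mol, the span's greatest distance from the median; what the margin covers is the shift's spread among the counted steps, not a model's error; with 0.6 kcal/mol of margin on 0.9 kcal/mol, eight cases of ten share the sign of the shift, while its size runs from +0.5 kcal/mol to +1.5 kcal/mol. This step's barrier by the rule is 3.5 kcal/mol plus 0.9 kcal/mol, which is 4.4 kcal/mol; the calculation in the conductor-like model of toluene gives 4.1 kcal/mol; the gap, 0.3 kcal/mol, lies inside the margin; without the 0.9 kcal/mol of the rule the gap is 0.6 kcal/mol.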